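`C[C:7]([CH3:8])=[C:4](C)[CH-:6][N+:5]#[C:1]c1ccc(F)cc1`

The bonds to be made and broken, H8-C1 and H8-C8, stand in this reaction: `C[C:7]([CH3:8])=[C:4](C)[CH-:6][N+:5]#[C:1]c1ccc(F)cc1>>C[C:7](=[CH2:8])/[C:4](C)=[CH:6]\[N:5]=[CH:1]\c1ccc(F)cc1`. The step drawn here, read from left to right, is a [1,6] shift of hydrogen from a methyl group, cis to the dipole on the far carbon of the vinyl group, to the nitrile carbon of a C-vinyl nitrile ylide, giving a 2-azatriene. The reactant is an open chain, and its one ring is the aryl ring. C8 is a methyl carbon on C7, and H8 is one of its three hydrogens. C7 carries another methyl group as well and is double-bonded to C4. C4 carries a methyl group of its own and is joined to C6. C6 bears one hydrogen and the formal negative charge, and it is bonded to N5, which has the formal positive charge. N5 is joined by a triple bond to C1, and C1 bears a para-fluorophenyl ring. H8-C8 breaks and H8-C1 forms in the same step. C8-C7 rises to a double bond, C7-C4 drops to a single bond, and C4-C6 rises to a double bond. The triple bond between N5 and C1 becomes a double bond, and both formal charges are gone. In the product, C8 is a methylene end and C1 bears the former H8 and the aryl ring. As drawn, C7 and N5 stand cis across C4-C6, and the aryl ring stands trans to C6 across the new double bond between N5 and C1. The two barriers are taken from the reactant at its lowest located minimum; one level serves throughout, B3LYP-D3(BJ)/def2-SVP in the gas phase, for geometries and harmonic frequencies too; in this class one molecule passes through the saddle point. The zero-point energy is the vibrational energy left at absolute zero; the saddle point's share less the starting point's is added to the electronic barrier. In electronic energy the barrier is 11.6 kcal/mol, with zero-point energy 9.3 kcal/mol: this step's correction comes to -2.3 kcal/mol. -2.2 kcal/mol is the median correction over 166 of the class's steps, and -2.5 kcal/mol to -2.0 kcal/mol holds four in five of them; the step told here lies inside that range. With only the electronic barrier of a further step in hand: take off 2.2 kcal/mol, keep 0.3 kcal/mol as margin; at least four of five counted steps lay inside. Here: 11.6 kcal/mol less 2.2 kcal/mol leaves 9.4 kcal/mol, against 9.3 kcal/mol computed: 0.1 kcal/mol apart, inside the margin.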